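`COC[C@H:6](C)[C:3](=O)[N:9]=[N+:5]=[N-:7]>>COC[C@H:6](C)[N:9]=[C:3]=O.[N:5]#[N:7]`

`CC(C)(C)[C@@H:6](C)[C:3](=O)[N:9]=[N+:5]=[N-:7]>>CC(C)(C)[C@@H:6](C)[N:9]=[C:3]=O.[N:5]#[N:7]`

As drawn, from left to right, either reaction is a Curtius rearrangement.

The single change between the two structures is the group on C6: a methoxymethyl group in the methoxymethyl member, a tert-butyl group in the tert-butyl member. The methoxymethyl group is a methylene carbon joined to C6 and to an ether oxygen, and that oxygen carries a methyl group. The tert-butyl group is one carbon joined to C6 and to three methyl groups. All the rest is common to the two molecules. Each is an acyl azide: C6 bears a hydrogen, a methyl group and the carbonyl carbon C3, and C3 carries the azide chain of N9, N5 and N7. C6 is a stereocentre. In both reactions C6-C3 breaks, C6-N9 forms and N9-N5 breaks. C3-N9 rises to a double bond, and N5-N7 rises to a triple bond. The changed group therefore sits directly on an atom that loses one bond and gains another. The products are an isocyanate, in which C6 is joined to N9 and N9 to C3, and dinitrogen, made up of N5 and N7.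

All barriers here are electronic energies from one level, B3LYP-D3(BJ)/def2-SVP; the geometries come from the gas phase for both media; which barrier is the lower is said only for gaps over 1.0 kcal/mol; the zero of both barriers is the reactant at its lowest located minimum. The methoxymethyl member's barrier stands at 35.7 kcal/mol and the tert-butyl member's at 33.9 kcal/mol in the gas phase: the tert-butyl member has the lower barrier, by 1.8 kcal/mol. The methoxymethyl member comes to a barrier of 34.2 kcal/mol in a conductor-like polarizable continuum model of acetonitrile, the tert-butyl member to one of 32.8 kcal/mol; the gap is 1.4 kcal/mol, and the lower barrier is the tert-butyl member's. Between the gas phase and the conductor-like model of acetonitrile the two barriers move by -1.5 kcal/mol (the methoxymethyl member) and -1.1 kcal/mol (the tert-butyl member); taken as the tert-butyl member's barrier less the methoxymethyl member's, the gap is -1.8 kcal/mol in the gas phase and -1.4 kcal/mol in the conductor-like model of acetonitrile, a move of 0.4 kcal/mol. With 238 pairs of 183 reactions of this class counted, the sizes of the moves have these medians: 1.4 kcal/mol for a barrier, 0.3 kcal/mol for a gap; for eight of ten gaps the move is 0.7 kcal/mol or less; 100 of the pairs have a gap that is called in the gas phase: in the conductor-like model of acetonitrile the order is kept in 85 of these, turned round in none and too close to call in 15; this pair is one of those counted. If a further pair of this class is in question, the gap in the gas phase stands for the gap in the conductor-like model of acetonitrile, give or take 0.7 kcal/mol in eight cases of ten; the barriers themselves move at least twice as far: 1.4 kcal/mol in the median against 0.3 kcal/mol; these numbers leave aside how near the continuum model comes to the truth. For this pair the gap's move is 0.4 kcal/mol: within the 0.7 kcal/mol that covers eight cases of ten; the pair's order holds: the tert-butyl member has the lower barrier in the gas phase and in the conductor-like model of acetonitrile.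

How often such an estimate holds was counted on some computed cases of the class; for further cases it may hold less often.

B3LYP-D3(BJ)/def2-SVP puts the gas-phase barriers too high: on the same geometries ωB97M-V/def2-TZVP gives 27.9 kcal/mol for the methoxymethyl member and 26.0 kcal/mol for the tert-butyl member.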